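We put the step on the board, `CO[C:5]1=[N:9][C@@H:6](c2ccc(C#N)cc2)[CH2:4]1>>CO[C:5](/[N:9]=[CH:6]\c1ccc(C#N)cc1)=[CH2:4]`, and start with the bonds. C4-C6 breaks. C4-C5 rises to a double bond, N9-C6 rises to a double bond, and C5-N9 drops to a single bond. Nothing new is joined here: one bond breaks and three change their order. We read the reactant as a four-membered ring. The methoxy group stands on C5, the cyanophenyl group stands on C6, and C4 is a methylene. In the product, C5 still carries the methoxy group and C4 is a methylene end, while C6 keeps its hydrogen and its cyanophenyl group at the far end of the chain.

As drawn, from left to right, this step is a four-electron ring opening of a 1-azetine.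

Three questions now stand on the board. How high is the saddle point between these two structures? When one of us says "the barrier", which number do we mean, given that a single saddle point can be quoted in several kinds of energy? And where does the step end, measured against its start?

We fix our terms: the level is ωB97M-V/def2-TZVP//B3LYP-D3(BJ)/def2-SVP in the gas phase and the energies are given in electronic energy, unless something else is named; a barrier is counted from the reactant at its lowest located minimum. For the saddle point, the calculation gives a 42.5 kcal/mol barrier in electronic energy above the reactant at its lowest located minimum at ωB97M-V/def2-TZVP//B3LYP-D3(BJ)/def2-SVP in the gas phase. Every number from here on belongs to this same saddle point and this same reactant, and we take the kinds of energy one at a time.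

The vibrations come in next, and the step carries a 40.5 kcal/mol barrier in electronic energy with zero-point energy above the reactant at its lowest located minimum at ωB97M-V/def2-TZVP//B3LYP-D3(BJ)/def2-SVP in the gas phase. Beside that figure we write a second one: going from electronic energy to electronic energy with zero-point energy at B3LYP-D3(BJ)/def2-SVP in the gas phase lowers the barrier, counted from the reactant at its lowest located minimum, by 2.0 kcal/mol.

The enthalpy of activation is the difference in enthalpy between the saddle point and the reactant, which adds the thermal energy of motion and the pressure-volume term to the zero-point-corrected energy. Our step then shows a 40.5 kcal/mol barrier in enthalpy above the reactant at its lowest located minimum at ωB97M-V/def2-TZVP//B3LYP-D3(BJ)/def2-SVP in the gas phase. Next to it we note that going from electronic energy to enthalpy at B3LYP-D3(BJ)/def2-SVP in the gas phase lowers the barrier, counted from the reactant at its lowest located minimum, by 2.0 kcal/mol.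

Temperature now enters through the free energy, and we write down a 40.9 kcal/mol barrier in free energy (harmonic, 1 atm) above the reactant at its lowest located minimum at ωB97M-V/def2-TZVP//B3LYP-D3(BJ)/def2-SVP in the gas phase. Going from electronic energy to free energy (harmonic, 1 atm) at B3LYP-D3(BJ)/def2-SVP in the gas phase lowers the barrier, counted from the reactant at its lowest located minimum, by 1.6 kcal/mol.

The low modes are the next item, and here the step carries a 40.7 kcal/mol barrier in free energy (low modes after Grimme, 1 atm) above the reactant at its lowest located minimum at ωB97M-V/def2-TZVP//B3LYP-D3(BJ)/def2-SVP in the gas phase. Going from electronic energy to free energy (low modes after Grimme, 1 atm) at B3LYP-D3(BJ)/def2-SVP in the gas phase lowers the barrier, counted from the reactant at its lowest located minimum, by 1.9 kcal/mol.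

The standard state remains. We take the harmonic treatment again and find a 40.9 kcal/mol barrier in free energy (harmonic, 1 M) above the reactant at its lowest located minimum at ωB97M-V/def2-TZVP//B3LYP-D3(BJ)/def2-SVP in the gas phase. With the low modes after Grimme, the step shows a 40.7 kcal/mol barrier in free energy (low modes after Grimme, 1 M) above the reactant at its lowest located minimum at ωB97M-V/def2-TZVP//B3LYP-D3(BJ)/def2-SVP in the gas phase.

That leaves the end of the path, the open chain with its two double bonds.

The calculation reports a reaction energy in electronic energy between the minima at the two ends of the path at ωB97M-V/def2-TZVP//B3LYP-D3(BJ)/def2-SVP in the gas phase that comes to 11.7 kcal/mol.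

We also have a reaction energy in electronic energy between the minima at the two ends of the path at B3LYP-D3(BJ)/def2-SVP in the gas phase that comes to 6.0 kcal/mol.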